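`C/[CH:3]=[CH:9]/[CH:2]=[CH2:4].CC[C:5]#[C:6]C(=O)C(F)(F)F`

We have two bonds to make here, C4-C6 and C3-C5, and the step on the board is `C/[CH:3]=[CH:9]/[CH:2]=[CH2:4].CC[C:5]#[C:6]C(=O)C(F)(F)F>>CC[C:5]1=[C:6](C(=O)C(F)(F)F)[CH2:4][CH:2]=[CH:9][C@@H:3]1C`. No bond has to break. Along the diene, C4-C2 and C9-C3 each drop to a single bond, and C2-C9 rises to a double bond. On the alkyne, C6-C5 drops to a double bond. Let us read the substituents off the drawing: C3 carries a methyl group, C4 is a methylene end, C5 carries an ethyl group and C6 carries the trifluoromethyl ketone group.

The step drawn here, read from left to right, is a Diels-Alder reaction with an alkyne as the dienophile. Turning an acyl group about its bond to the alkyne carbon can give more than one saddle point, and only one of them is given here, so its barrier is not shown to be the lowest; a check of eight reactions of amide, aldehyde, trifluoromethyl ketone and diester alkynes (b3lyp-d3bj with def2-svp, up to five starts each) found two to four, the two lowest about the same in height on six, close on two.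

At the saddle point, the reacting atoms C3, C9, C2, C4, C6 and C5 form a ring. We locate this saddle point, and the minima on both sides, at B3LYP-D3(BJ)/def2-SVP, and every other level we discuss here is a single point on those structures. What, then, becomes of the height of this one saddle point when we keep the structures and change the level? Which way does each shift go, and how many kcal/mol does it amount to?

We begin with a convention for the board: energies are given in electronic energy at B3LYP-D3(BJ)/def2-SVP in the gas phase and a barrier is counted from the separated molecules, unless something else is named.

Let us take the shifts one name at a time. Going from B3LYP-D3(BJ)/def2-SVP to B3LYP/6-31G(d)//B3LYP-D3(BJ)/def2-SVP, in electronic energy in the gas phase, raises the barrier, counted from the separated molecules, by 11.0 kcal/mol. Next on the board, going from B3LYP-D3(BJ)/def2-SVP to B3LYP/def2-SVP//B3LYP-D3(BJ)/def2-SVP, in electronic energy in the gas phase, raises the barrier, counted from the separated molecules, by 11.8 kcal/mol. Now we write up a different name, and going from B3LYP-D3(BJ)/def2-SVP to M06-2X/def2-TZVP//B3LYP-D3(BJ)/def2-SVP, in electronic energy in the gas phase, raises the barrier, counted from the separated molecules, by 6.5 kcal/mol. The final name on our list brings us to this: going from B3LYP-D3(BJ)/def2-SVP to ωB97M-V/def2-TZVP//B3LYP-D3(BJ)/def2-SVP, in electronic energy in the gas phase, raises the barrier, counted from the separated molecules, by 6.8 kcal/mol.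

And the barriers themselves, in the same order? One set of structures, the saddle point and the minima on both sides as optimised at B3LYP-D3(BJ)/def2-SVP, gives a barrier in electronic energy above the separated molecules in the gas phase of 12.6 kcal/mol at B3LYP-D3(BJ)/def2-SVP, 23.6 kcal/mol at B3LYP/6-31G(d), 24.4 kcal/mol at B3LYP/def2-SVP, 19.1 kcal/mol at M06-2X/def2-TZVP and 19.4 kcal/mol at ωB97M-V/def2-TZVP.

Now the reaction energies, with the product on the right of the board and the separate molecules on the left. We start from the geometry's own level, which has a -62.3 kcal/mol reaction energy at B3LYP-D3(BJ)/def2-SVP in the gas phase, in electronic energy, between the separate, relaxed molecules of the two sides. Beneath it we write a -50.6 kcal/mol reaction energy at B3LYP/6-31G(d)//B3LYP-D3(BJ)/def2-SVP in the gas phase, in electronic energy, between the separate, relaxed molecules of the two sides. The next line carries a -50.4 kcal/mol reaction energy at B3LYP/def2-SVP//B3LYP-D3(BJ)/def2-SVP in the gas phase, in electronic energy, between the separate, relaxed molecules of the two sides. Then comes a -57.5 kcal/mol reaction energy at M06-2X/def2-TZVP//B3LYP-D3(BJ)/def2-SVP in the gas phase, in electronic energy, between the separate, relaxed molecules of the two sides. Our list closes with a -60.6 kcal/mol reaction energy at ωB97M-V/def2-TZVP//B3LYP-D3(BJ)/def2-SVP in the gas phase, in electronic energy, between the separate, relaxed molecules of the two sides.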